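Question: for the step below, how high is the barrier at each of the four levels of theory, and what is the shift against the level at which the geometry was found?

In `C/[C:6](C1OCCO1)=[S+:4]\[O-:7].C[C:3]#[CH:9]>>C[C@@:6]1(C2OCCO2)[S:4][O:7][C:3](C)=[CH:9]1`, the carbon C6 carries a methyl group and a saturated ring of five atoms, two of them oxygens, joined to C6 through the ring carbon that stands between those oxygens. Next to C6 stands S4, with a formal positive charge, and S4 holds O7, with a formal negative charge. On the other partner, C3 bears a methyl group and C9 bears a hydrogen. As drawn, from left to right, this step is a 1,3-dipolar cycloaddition of a sulfine (a thiocarbonyl oxide) to an alkyne.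

Two bonds form, C6-C9 and O7-C3, and C6-S4 drops to a single bond. C9-C3 is a triple bond in the reactant and is drawn as a double bond in the product. The product as drawn holds a ring of five atoms: C6, S4, O7, C3 and C9. C6 keeps its methyl group and its oxygen-bearing ring, C3 its methyl group and C9 its hydrogen. At the saddle point the reacting atoms form a ring of five atoms.

The saddle point and the minima on both sides were optimised at B3LYP-D3(BJ)/def2-SVP, and every other level is a single point on those geometries. Unless something else is named, an energy here is an electronic energy at B3LYP-D3(BJ)/def2-SVP in the gas phase, and a barrier is counted from the separated molecules. How high is the barrier at the level of the geometry? The calculation finds a barrier of 13.9 kcal/mol in electronic energy above the separated molecules at B3LYP-D3(BJ)/def2-SVP in the gas phase. And how much energy separates the two sides? The step has a -64.3 kcal/mol reaction energy in electronic energy between the separate, relaxed molecules of the two sides at B3LYP-D3(BJ)/def2-SVP in the gas phase.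

What does M06-2X/6-311+G(d,p) give on those geometries? On the same geometries the single points yield a barrier of 19.5 kcal/mol in electronic energy above the separated molecules at M06-2X/6-311+G(d,p)//B3LYP-D3(BJ)/def2-SVP in the gas phase. For the whole step they yield a -62.3 kcal/mol reaction energy in electronic energy between the separate, relaxed molecules of the two sides at M06-2X/6-311+G(d,p)//B3LYP-D3(BJ)/def2-SVP in the gas phase. Going from B3LYP-D3(BJ)/def2-SVP to M06-2X/6-311+G(d,p)//B3LYP-D3(BJ)/def2-SVP, in electronic energy in the gas phase, raises the barrier, counted from the separated molecules, by 5.5 kcal/mol.

Two levels remain, and ωB97X-D/def2-SVP comes next, with the basis set of the geometry's own level. Here the saddle point stands at a barrier of 19.0 kcal/mol in electronic energy above the separated molecules at ωB97X-D/def2-SVP//B3LYP-D3(BJ)/def2-SVP in the gas phase. The whole step comes to a -68.7 kcal/mol reaction energy in electronic energy between the separate, relaxed molecules of the two sides at ωB97X-D/def2-SVP//B3LYP-D3(BJ)/def2-SVP in the gas phase. Going from B3LYP-D3(BJ)/def2-SVP to ωB97X-D/def2-SVP//B3LYP-D3(BJ)/def2-SVP, in electronic energy in the gas phase, raises the barrier, counted from the separated molecules, by 5.1 kcal/mol.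

What, finally, does ωB97M-V/def2-TZVP give on these geometries? On the same geometries the single points yield a barrier of 24.0 kcal/mol in electronic energy above the separated molecules at ωB97M-V/def2-TZVP//B3LYP-D3(BJ)/def2-SVP in the gas phase. The two sides are then separated by a -53.5 kcal/mol reaction energy in electronic energy between the separate, relaxed molecules of the two sides at ωB97M-V/def2-TZVP//B3LYP-D3(BJ)/def2-SVP in the gas phase. Going from B3LYP-D3(BJ)/def2-SVP to ωB97M-V/def2-TZVP//B3LYP-D3(BJ)/def2-SVP, in electronic energy in the gas phase, raises the barrier, counted from the separated molecules, by 10.1 kcal/mol.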